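`CC(C)(C)[C@H:2]1[C:8](C)=[CH:4][O:5]1`

The bonds to be made and broken lie among four labelled atoms, C2, C8, C4 and O5, in `CC(C)(C)[C@H:2]1[C:8](C)=[CH:4][O:5]1>>CC(C)(C)/[CH:2]=[C:8](/C)[CH:4]=[O:5]`. As drawn, from left to right, this step is a four-electron ring opening of a 2H-oxete. The reactant is a four-membered ring of three carbons and one oxygen, closed through C2, C8, C4 and O5. C2 is the saturated ring carbon: it bears one hydrogen and a tert-butyl group, is bonded to O5 and C8, and is the one stereocentre of the molecule. C8 bears a methyl group and is joined to C4 by the double bond of the ring. C4 bears one hydrogen and is bonded to O5, which carries no substituent and links C4 to C2. Reactant and product are isomers: nothing enters, nothing leaves, and the bonds to the tert-butyl group, the methyl group and the two hydrogens appear in no change. O5-C2 breaks, and it is the one bond lost. No pair of unbonded atoms becomes bonded. The other three changes are changes of order along the chain of atoms that remains. O5-C4 rises to a double bond. C8-C2 rises to a double bond. C4-C8 drops to a single bond. The product is an open-chain unsaturated aldehyde. New in it are the carbonyl group at C4, with O5 bonded to C4 alone, and the double bond between C2 and C8, across which the tert-butyl group on C2 and the methyl group on C8 are drawn on opposite sides. The stereocentre at C2 is gone. Counted from the reactant at its lowest located minimum; in this class one molecule passes through the saddle point; all at B3LYP-D3(BJ)/def2-SVP, geometries and harmonic frequencies too, as an ideal gas at 298.15 K and 1 atm. A Gibbs free energy of activation adds to the electronic barrier the changes in zero-point energy, thermal enthalpy and, times minus the temperature, entropy. 29.6 kcal/mol in electronic energy, 27.8 kcal/mol in free energy: a correction of -1.8 kcal/mol. The entropy term alone comes to -0.1 kcal/mol: a single molecule keeps its translation and nearly all its rotation on the way to the saddle point. Four in five of 212 counted reactions of the class show a correction from -2.6 kcal/mol to -1.0 kcal/mol, median -1.9 kcal/mol; here it lies inside that range. For a further reaction of the class: its electronic barrier less 1.9 kcal/mol, margin 0.9 kcal/mol: enough in at least four of five counted reactions. What the median correction gives here, 27.7 kcal/mol, misses the computed 27.8 kcal/mol by 0.1 kcal/mol: inside the margin.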